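In `C[CH:5]=[N+:3]=[N-:8]` the diazo carbon C5 bears a methyl group and one hydrogen, and N8 is the terminal nitrogen, bonded to N3. In `CCO[C:2]1=[CH:7]CCC1` the ethoxy group sits on C2 of a five-membered ring, and C7, the other end of the double bond, bears one hydrogen.

The step as drawn is `C[CH:5]=[N+:3]=[N-:8].CCO[C:2]1=[CH:7]CCC1>>CCO[C@@:2]12CCC[C@@H:7]1[N:8]=[N:3][C@H:5]2C`. Two bonds form, C5-C2 and N8-C7, and C5-N3 and C2-C7 each drop to a single bond. The reacting atoms form a ring of five atoms at the transition state.

As drawn, from left to right, this step is a 1,3-dipolar cycloaddition of a diazo compound to an alkene.

How high should the barrier be? The forecaster reasoned that the main orbital interaction would run from the highest filled orbital of the dipole to the lowest empty orbital of the alkene. It reasoned that the ethoxy group would raise that empty orbital and slow the step somewhat. The forecaster thought that a new bond at the substituted C2 would add to the cost. The forecaster concluded that the barrier would lie somewhat above that of a simple alkene.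

How much energy should the step release? Two new sigma bonds should replace two pi bonds, and the diazo group should lose its zwitterionic character. The forecaster expected a strongly exothermic step. The forecaster reasoned that the fused bicycle and the lost enol ether conjugation would trim that slightly.

Energies come next, and here energies are given in electronic energy at ωB97M-V/def2-TZVP//B3LYP-D3(BJ)/def2-SVP in the gas phase and a barrier is counted from the separated molecules, unless something else is named. For the climb from the two molecules, the calculation gives a 20.2 kcal/mol barrier at ωB97M-V/def2-TZVP//B3LYP-D3(BJ)/def2-SVP in the gas phase, in electronic energy, above the separated molecules. The blind forecast of 16.0 kcal/mol for the barrier in electronic energy above the separated molecules at ωB97M-V/def2-TZVP//B3LYP-D3(BJ)/def2-SVP in the gas phase came out 4.2 kcal/mol too low.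

Is there a second place to start the count? The complex of the two partners offers one. Counted from the complex of the two partners the barrier in electronic energy at B3LYP-D3(BJ)/def2-SVP in the gas phase is 5.3 kcal/mol higher than counted from the separated molecules. One caution: in a basis of this size each partner borrows the other's basis functions once the two are close, which lowers the complex and the transition state by a few kcal/mol against the separated molecules (basis-set superposition).

What does that zero give for the main count? From the complex, the climb comes out as a 23.4 kcal/mol barrier at ωB97M-V/def2-TZVP//B3LYP-D3(BJ)/def2-SVP in the gas phase, in electronic energy, above the complex of the two partners.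

What does the level of theory do? One set of structures, the saddle point and the minima on both sides as optimised at B3LYP-D3(BJ)/def2-SVP, gives a barrier in electronic energy above the separated molecules in the gas phase of 15.8 kcal/mol at B3LYP-D3(BJ)/def2-SVP, 24.9 kcal/mol at B3LYP/6-31G(d), 19.3 kcal/mol at B3LYP-D3(BJ)/def2-TZVP and 20.2 kcal/mol at ωB97M-V/def2-TZVP. Two single changes can be named apart. In electronic energy in the gas phase, the change from B3LYP-D3(BJ)/def2-SVP to B3LYP/6-31G(d)//B3LYP-D3(BJ)/def2-SVP raises the barrier, counted from the separated molecules, by 9.1 kcal/mol. Likewise, in electronic energy in the gas phase, the change from B3LYP-D3(BJ)/def2-SVP to B3LYP-D3(BJ)/def2-TZVP//B3LYP-D3(BJ)/def2-SVP raises the barrier, counted from the separated molecules, by 3.5 kcal/mol.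

Solvent comes last. The barrier, counted from the separated molecules, moves by 0.9 kcal/mol on the way from the gas phase into a conductor-like polarizable continuum model of acetonitrile, at B3LYP-D3(BJ)/def2-SVP, in electronic energy: the two values count as about the same. Next, the barrier, counted from the separated molecules, moves by 0.9 kcal/mol on the way from the gas phase into the SMD (solvation model based on density) continuum model of acetonitrile, at B3LYP-D3(BJ)/def2-SVP, in electronic energy: the two values count as about the same. Turning to the other solvent, the barrier, counted from the separated molecules, moves by 0.5 kcal/mol on the way from the gas phase into a conductor-like polarizable continuum model of toluene, at B3LYP-D3(BJ)/def2-SVP, in electronic energy: the two values count as about the same. Then, the barrier, counted from the separated molecules, rises by 1.1 kcal/mol on the way from the gas phase into the SMD (solvation model based on density) continuum model of toluene, at B3LYP-D3(BJ)/def2-SVP, in electronic energy.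

Where does the step lead? The path closes with a -32.3 kcal/mol reaction energy at ωB97M-V/def2-TZVP//B3LYP-D3(BJ)/def2-SVP in the gas phase, in electronic energy, between the minima at the two ends of the path. Its counterpart is a -23.7 kcal/mol reaction energy at B3LYP-D3(BJ)/def2-SVP in the gas phase, in electronic energy, between the minima at the two ends of the path. The two sides give a -37.0 kcal/mol reaction energy at ωB97M-V/def2-TZVP//B3LYP-D3(BJ)/def2-SVP in the gas phase, in electronic energy, between the separate, relaxed molecules of the two sides. The blind forecast of -33.0 kcal/mol for the reaction energy in electronic energy between the separate, relaxed molecules of the two sides at ωB97M-V/def2-TZVP//B3LYP-D3(BJ)/def2-SVP in the gas phase came out 4.0 kcal/mol too high.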